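`C[C@@H](O[C@H]1[C@H](c2ccccc2)C[N:7]([C:3](=[O:1])[N:2]2[CH2:4]COC[CH2:5]2)[CH2:6]1)c1cc(C(F)(F)F)cc(C(F)(F)F)c1`

The part that moves is the bond C3-N2, which joins the carbonyl carbon to the nitrogen of the morpholine ring: `C[C@@H](O[C@H]1[C@H](c2ccccc2)C[N:7]([C:3](=[O:1])[N:2]2[CH2:4]COC[CH2:5]2)[CH2:6]1)c1cc(C(F)(F)F)cc(C(F)(F)F)c1`. What happens here is a rotation about the carbon-nitrogen bond of a urea. C3 also carries N7, the nitrogen of a pyrrolidine ring, and that ring holds a phenyl group and an ether arm ending in an aryl ring with trifluoromethyl groups. The source is the neural network potential OrbMol v2. First came a forecast made blind, from the drawing and the motion alone.

The forecaster reasoned that in a fully substituted urea the nitrogens compete for one carbonyl, each getting only a share of the donation, so the bond carries less double-bond character than an amide's. It also saw a strained ground state, with the morpholine methylenes pressing against the pyrrolidine side, and both nitrogens twisting and pyramidalising to relieve this, which further cheapens rotation. At the saddle it pictured the morpholine ring standing roughly perpendicular to the carbonyl plane, with N2 clearly pyramidal and its lone pair no longer feeding C3, while N7 took over the donation and shortened its own bond. With the clash between the rings easing there too, it settled on a barrier well below an amide's. The end points looked like a mere swap of the morpholine's almost identical methylene arms, with the distant stereocentres and the benzylic ether hardly telling C4 from C5, so it allowed almost no energy gap between them. For the axis, it reasoned that the lost conjugation leaves an almost single bond from a pyramidal nitrogen to a trigonal carbon, and so a clear stretch.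

The zero is the first minimum, the scale gas-phase electronic energy. The path passes over a saddle point 5.8 kcal/mol above the start. Only one starting conformer was followed. The forecast of 9.5 kcal/mol for the barrier was 3.7 kcal/mol too high. The profile also gives 7.7 kcal/mol for the reverse step. Counted from the start, the final form is 1.9 kcal/mol lower. The forecast of 0.2 kcal/mol for end minus start was 2.1 kcal/mol too high.

Now the geometry. The side of O1 is held by C5 at the outset and by C4 at the finish. The drawing makes C5 and C4 equivalent: the two ends differ only in how the rest is folded. At the top the dihedral angle O1-C3-N2-C4 comes to 61°; it is about 130° at the outset and about 0° at the finish; at the top the torsion angle O1-C3-N2-C5 comes to -61°; it is about -5° at the outset and about -135° at the finish. At the top C5 and C4 straddle the carbonyl plane and lean toward O1. C3-N2 reads 1.44 Å at the top, against 1.39 Å at the outset and 1.39 Å at the finish. At the outset the total of the bond angles around N2 is 345°, at the top about 330°, at the finish 344°. C3-N7 moves from 1.38 Å through 1.35 Å at the top to 1.38 Å. A turn about N7-C3 comes with the motion: at the top the tilt about N7-C3, counted from flat, comes to about 0°; it is about 40° at the outset and about 35° at the finish. The bond can also turn with the nitrogen pyramid inverted; that saddle point was not computed. One last verdict: for the axis at the saddle point the guess was 1.45 Å, 0.01 Å too long. The potential copies ωB97M-V/def2-TZVPD.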